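The drawing `CC/[CH:8]=[N+:7](/C)[O-:2].CO/[CH:4]=[CH:9]/C>>CC[C@H:8]1[N:7](C)[O:2][C@H:4](OC)[C@H:9]1C` shows which groups stand at the reacting atoms. On the left-hand partner an ethyl group is on C8 and a methyl group is on N7, which bears the positive charge. O2 is bonded to N7 and bears the negative charge. On the other partner a methoxy group is on C4 and a methyl group is on C9. C8-C9 forms and O2-C4 forms, and these two new bonds close a ring of five atoms. C8-N7 drops to a single bond, and C9-C4 drops to a single bond. In the product C8 keeps its ethyl group, C4 keeps its methoxy group and C9 keeps its methyl group.

The step drawn here, read from left to right, is a 1,3-dipolar cycloaddition of a nitrone to an alkene.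

The forecaster reasoned that the methoxy group should make C4 the electron-rich end (a mistake, since in this enol ether that end is the far carbon, C9), and on that premise that C4 should pair with O2. It judged that this supposed match should bring the barrier below that of an unactivated alkene. The forecaster reasoned that trading two pi bonds for two sigma bonds in a five-membered ring should be strongly downhill. It thought that the new stereocentres and the alkyl groups should take a little of that back.

How high is the climb to the ring? For the energies, here the level is ωB97M-V/def2-TZVP//B3LYP-D3(BJ)/def2-SVP in the gas phase, energies are told in electronic energy and a barrier is measured from the separated molecules, save where something else is named. This step's numbers are for its exo transition state, which lies above the endo one. Endo and exo go by the alkene's methyl group here, and not by its ether group. The calculation finds a 16.9 kcal/mol barrier at ωB97M-V/def2-TZVP//B3LYP-D3(BJ)/def2-SVP in the gas phase, in electronic energy, above the separated molecules. The blind forecast of 15.0 kcal/mol for the barrier in electronic energy above the separated molecules at ωB97M-V/def2-TZVP//B3LYP-D3(BJ)/def2-SVP in the gas phase proved 1.9 kcal/mol too low, which counts as a hit.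

From where is that climb counted? The two partners also form a complex at the reactant end of the path, and that minimum is a second zero. Counted from there, the step has a 22.7 kcal/mol barrier at ωB97M-V/def2-TZVP//B3LYP-D3(BJ)/def2-SVP in the gas phase, in electronic energy, above the complex of the two partners. The next question is how far apart the two zeros lie on the level that made the structures. Counted from the complex of the two partners the barrier in electronic energy at B3LYP-D3(BJ)/def2-SVP in the gas phase is 8.4 kcal/mol higher than counted from the separated molecules. The depth of the complex is no sharp number here: in a double-zeta basis close partners borrow each other's basis functions, and that lowers both the complex and the transition state by a few kcal/mol against the separated molecules.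

Now the method changes while the structures stay as they were. Keeping the structures of the saddle point and of the minima on both sides as B3LYP-D3(BJ)/def2-SVP gave them, the barrier in electronic energy above the separated molecules in the gas phase is 10.5 kcal/mol at B3LYP-D3(BJ)/def2-SVP, 19.8 kcal/mol at B3LYP/6-31G(d), 15.7 kcal/mol at PBE0-D3(BJ)/def2-TZVP, 16.7 kcal/mol at ωB97X-D/6-311+G(d,p) and 16.9 kcal/mol at ωB97M-V/def2-TZVP. Set against the level that made the structures, going from B3LYP-D3(BJ)/def2-SVP to B3LYP/6-31G(d)//B3LYP-D3(BJ)/def2-SVP, in electronic energy in the gas phase, raises the barrier, counted from the separated molecules, by 9.3 kcal/mol. In the same way, going from B3LYP-D3(BJ)/def2-SVP to PBE0-D3(BJ)/def2-TZVP//B3LYP-D3(BJ)/def2-SVP, in electronic energy in the gas phase, raises the barrier, counted from the separated molecules, by 5.2 kcal/mol. The third comparison is with the range-separated functional and its triple-zeta basis: going from B3LYP-D3(BJ)/def2-SVP to ωB97X-D/6-311+G(d,p)//B3LYP-D3(BJ)/def2-SVP, in electronic energy in the gas phase, raises the barrier, counted from the separated molecules, by 6.2 kcal/mol.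

That leaves the place where the step leads, the finished ring. The path ends with a reaction energy of -30.6 kcal/mol at ωB97M-V/def2-TZVP//B3LYP-D3(BJ)/def2-SVP in the gas phase, in electronic energy, between the minima at the two ends of the path. The calculation also has a reaction energy of -23.8 kcal/mol at B3LYP-D3(BJ)/def2-SVP in the gas phase, in electronic energy, between the minima at the two ends of the path. The two sides show a reaction energy of -36.4 kcal/mol at ωB97M-V/def2-TZVP//B3LYP-D3(BJ)/def2-SVP in the gas phase, in electronic energy, between the separate, relaxed molecules of the two sides. The blind forecast of -29.0 kcal/mol for the reaction energy in electronic energy between the separate, relaxed molecules of the two sides at ωB97M-V/def2-TZVP//B3LYP-D3(BJ)/def2-SVP in the gas phase proved 7.4 kcal/mol too high.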